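`CC(=O)[C:3]#[N+:7][S-:6].C/[N:5]=[CH:9]/CC(F)F`

Trust the drawing and nothing beyond it. C3 carries an acetyl group and is tied by a triple bond to N7; N7 carries S6, and the drawing puts a formal positive charge on N7 and a formal negative charge on S6. In the other partner N5 carries a methyl group and stands in a double bond to C9. C9 carries one hydrogen and a methylene group, and that methylene leads on to a difluoromethyl end. The acetyl group, the methyl group and the fluorine atoms keep all their bonds as drawn.

The reaction as drawn is `CC(=O)[C:3]#[N+:7][S-:6].C/[N:5]=[CH:9]/CC(F)F>>CC(=O)[C:3]1=[N:7][S:6][N:5](C)[C@H:9]1CC(F)F`. Read atom by atom, C3-C9 forms, S6-N5 forms, C9-N5 drops to a single bond, and C3-N7 is drawn as a double bond on the right-hand side. In that drawing S6 is joined to N7 and N5, N5 is joined to S6, C9 and the methyl carbon, and C9 is a stereocentre. The product as drawn holds a five-membered ring, and both formal charges are gone from it.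

As drawn, from left to right, this step is a 1,3-dipolar cycloaddition of a nitrile sulfide to an imine. This way round is computed here as a rival to the other one; whether partners of these two kinds take it in an experiment is not said here.

Any number needs its terms stated, or it deserves no trust. Energies are given in electronic energy at B3LYP-D3(BJ)/def2-SVP in the gas phase, unless something else is named, and a barrier is counted from the complex of the two partners. Bond orders are Wiberg bond orders in the IAO basis and charges are IAO charges.

How far apart do C3 and C9 stand near the start, and S6 and N5? In the calculation, at 3% of the stretch of the path in which the bonds change the electronic energy at B3LYP-D3(BJ)/def2-SVP in the gas phase is 8.6 kcal/mol above the complex of the two partners, with C3-C9 at 2.52 Å (bond order 0.06), S6-N5 at 2.96 Å (0.05).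

Where, then, does the transition state lie? The transition state lies at 37% of the stretch of the path in which the bonds change.

How high is that point? The calculation gives a barrier in electronic energy above the complex of the two partners at B3LYP-D3(BJ)/def2-SVP in the gas phase that comes to 15.2 kcal/mol. And at a second level? Beside it stands a barrier in electronic energy above the complex of the two partners at ωB97M-V/def2-TZVP//B3LYP-D3(BJ)/def2-SVP in the gas phase that comes to 18.6 kcal/mol.

How far have the bond changes come at that point? Judged by how far the bond changes have come at the transition state, 33% on average (under 40% early, over 60% late), the transition state is early; the per cent of the stretch says where it lies on the way, which is another measure. The path runs in one stage.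

What of C3-C9 and S6-N5 on the other side of the transition state? At 75% of the stretch of the path in which the bonds change the electronic energy at B3LYP-D3(BJ)/def2-SVP in the gas phase is 3.0 kcal/mol below the complex of the two partners, with C3-C9 at 1.58 Å (bond order 0.90), S6-N5 at 2.33 Å (0.70). At 75% of that stretch the path is not yet at its end: the energy there lies 22.3 kcal/mol above the minimum at the product end of the path. The step as a whole has a reaction energy in electronic energy between the minima at the two ends of the path at B3LYP-D3(BJ)/def2-SVP in the gas phase that comes to -25.3 kcal/mol. With the geometries unchanged, a better level, ωB97M-V/def2-TZVP, gives this step a reaction energy of -37.7 kcal/mol.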